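`CC(=O)[C@:3](C)([CH3:7])[Se@:9](C)=[O:2]`

Start with the ring in which the bonds change: at the saddle point of this step, C3, C7, H7, O2 and Se9 make up a ring of five atoms, and you can trace those atoms in the reaction as drawn, `CC(=O)[C@:3](C)([CH3:7])[Se@:9](C)=[O:2]>>CC(=O)[C:3](C)=[CH2:7].C[Se:9][OH:2]`. As drawn, from left to right, this step is a selenoxide syn elimination.

What is the molecule on the left? It is the ketone `CC(=O)C(C)(C)[Se@](C)=O`, and this one molecule holds every reacting atom. Take C3, the carbon next to the carbonyl carbon. How many groups does it bear? Four: the acetyl group, a methyl group that stays out of the reaction, the methyl group whose carbon is C7, and the selenium atom Se9. C3 carries no hydrogen of its own. Now look at Se9. It bears a methyl group of its own and the oxygen O2, drawn with a double bond. And H7? It is one of the three hydrogens on C7.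

What do you find on the right? Two molecules. One is the enone `C=C(C)C(C)=O`, and the other is `C[Se]O`, in which selenium bears its methyl group and a hydroxyl group.

Now follow the atoms, and begin with H7. The H7-C7 bond breaks, and H7-O2 is the new bond, which gives the hydroxyl group of the selenium product. Next go to the carbons. The C3-Se9 bond breaks, and this is the bond that parts the two products. C7-C3 rises to a double bond. Se9-O2 drops to a single bond. So how many bonds do you count? One forms, two break, and two change their order, all in the same step.

What is left at the reacting atoms once this is done? In the enone, C3 still bears the acetyl group and the methyl group, now on a carbon of the new double bond. C7 has become a methylene end with two hydrogens. The carbonyl group stands right beside C3 in both the reactant and the enone.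

Energies are electronic, at B3LYP-D3(BJ)/def2-SVP in the gas phase, counted from the minimum at the reactant end of the path; how far a bond has come means the share made of its change in Wiberg bond order between the path's two ends. The step has a barrier of 13.4 kcal/mol and a reaction energy of -7.0 kcal/mol. At the saddle point H7-O2 measures 1.35 Å (bond order 0.35), H7-C7 measures 1.27 Å (bond order 0.55) and C3-Se9 measures 2.63 Å (bond order 0.34). 46%: so far, on the mean, the three forming and breaking bonds have come at the saddle point; over 73 steps of the class, computed alike, the median is 46%, and the middle eight tenths run from 44% to 48%: this step lies inside that span. Of these steps the half with a reaction energy of -6.7 kcal/mol or under has its saddle points at a median of 46%, the other half at 47%: within a point of each other: in this class the two halves do not part; this step is of the more downhill half. Three classes computed alike, in the order of their median reaction energies, each with that median and with the median of how far the bonds have come at its saddle points: 169 steps of the kind a retro-Diels-Alder loss of carbon dioxide from the bicyclic adduct of a 2-pyrone and an alkyne: -53.1 kcal/mol, 39%; 190 steps of the kind a propargyl Claisen-type [3,3]-sigmatropic rearrangement to an allene: -24.2 kcal/mol, 38%; this step's own class, 73 steps: -6.7 kcal/mol, 46%. Within 2 points of the median of this step's class: there lie eight of ten or more of its steps, and so much a next step of the class has to allow for. B3LYP-D3(BJ)/def2-SVP puts this step's barrier too low: on the same geometries ωB97M-V/def2-TZVP gives 22.5 kcal/mol.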